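`Fc1ccc([C:7]#[N+:8][O-:3])cc1.C[C:1]#[CH:4]`

The bonds to be made are C7-C4 and O3-C1, and the step as drawn, `Fc1ccc([C:7]#[N+:8][O-:3])cc1.C[C:1]#[CH:4]>>C[c:1]1[o:3][n:8][c:7](-c2ccc(F)cc2)[cH:4]1`, has no bond that breaks outright. The step drawn here, read from left to right, is a 1,3-dipolar cycloaddition of a nitrile oxide to an alkyne. Two molecules stand on the left. The nitrile oxide `Fc1ccc([C:7]#[N+:8][O-:3])cc1` carries a fluorophenyl group on C7, with the fluorine para to that carbon. C7 is joined to N8 by a triple bond, and N8 is bonded to O3; N8 bears a formal positive charge and O3 a formal negative charge. The alkyne `C[C:1]#[CH:4]` is propyne: C1 and C4 share a triple bond, C1 bears a methyl group, and C4 bears a hydrogen. One molecule stands on the right, the isoxazole `C[c:1]1[o:3][n:8][c:7](-c2ccc(F)cc2)[cH:4]1`. Its ring of five atoms holds three carbons, one nitrogen and one oxygen, in the sequence C1, O3, N8, C7, C4. The new bond C7-C4 joins the carbon with the fluorophenyl group to the carbon with the hydrogen. The new bond O3-C1 joins the oxygen to the carbon with the methyl group. Neither C7-N8 nor C4-C1 is a triple bond on the product side, where each is a ring bond. The product carries no formal charges. Reaction energies are differences between the separate, relaxed molecules of the two sides; the comparison is of electronic energies in the gas phase; both levels are run on one set of geometries, from B3LYP-D3(BJ)/def2-SVP. From B3LYP-D3(BJ)/def2-SVP to B3LYP-D3(BJ)/def2-TZVP this step's reaction energy goes from -82.0 kcal/mol to -76.2 kcal/mol; the shift is +5.8 kcal/mol. Within the class, over 231 counted steps, shifts run from +5.4 kcal/mol to +7.7 kcal/mol in eight cases of ten, with a median of +6.5 kcal/mol; among those counted, this step lies inside that span. For a further step in this class, its reaction energy at B3LYP-D3(BJ)/def2-SVP plus 6.5 kcal/mol stands for the one at B3LYP-D3(BJ)/def2-TZVP, give or take 1.2 kcal/mol (how far the span above reaches from its median); the margin tells how well the one level can stand in for the other in this class, not how accurate either is. This step by the rule: -82.0 kcal/mol plus 6.5 kcal/mol comes to -75.5 kcal/mol, against -76.2 kcal/mol at B3LYP-D3(BJ)/def2-TZVP, a gap of 0.7 kcal/mol, inside the margin.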